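The forecaster could see the structures, the bonds that change and what was asked, and it could see no number of the calculation. The step as drawn: `O=C(c1cn(Cc2cn(nn2)-c2ccc(F)cc2)c2c(cc(F)[c:9](c2)[Cl:5])c1=O)OCC.[n-:3]1nccc1>>O=C(OCC)c1cn(Cc2cn(-c3ccc(F)cc3)nn2)c2c(c1=O)cc(F)[c:9](-[n:3]1nccc1)c2.[Cl-:5]`. As drawn, the step is an attack by an anionic nucleophile on an aromatic carbon that bears a halogen. In the substrate, C9 carries Cl5 and its ring neighbour carries fluorine. The ring nitrogen of the substrate carries a methylene group linked to a triazole, and that triazole bears a fluorophenyl ring. The pyrazolide is a five-membered ring with two adjacent nitrogens, and N3 bears the formal negative charge as drawn. On the product side, C9-N3 is a new bond and Cl5 is chloride.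

The forecaster reasoned that charge building up in the ring could spread onto the ring ketone and toward the ester group. It thought the neighbouring fluorine would add inductive activation. The forecaster judged the pyrazolide to be a soft, weakly basic anion. The two partners should sit bound to each other by ion-dipole attraction, and leaving that binding should cost energy. The forecaster reasoned that the ring would have to give up its aromatic character at the transition state. The forecaster judged that these costs would set the barrier.

For the lengths, the forecaster argued that chloride would be a good leaving group, so any addition intermediate would be shallow or absent. It reasoned that the need to pyramidalise C9 would force considerable nitrogen approach. The forecaster pictured C9-N3 as substantially bonded at the saddle point, and it pictured C9-Cl5 as clearly stretched.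

Now the energy. Values are gas-phase electronic energy, measured from the partners' complex. Structures and energies were taken from a neural network potential, OrbMol v2. The step carries a barrier of 19.7 kcal/mol. The blind forecast of 17.0 kcal/mol for the barrier was 2.7 kcal/mol too low. The step as a whole comes with a reaction energy of -30.5 kcal/mol, from the first minimum to the last, the products staying together as one complex. A single arrangement and conformer of the partners was followed, and a lower one is not ruled out.

On to the structures. The charges and the Wiberg bond orders were taken from GFN2-xTB. Across the two partners, the pyrazolide has given up electron density at the transition state, and the substrate has taken up electron density at the saddle point.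

Take the nitrogen side. The product has C9-N3 of length 1.42 Å at the product end. The saddle point shows a bond order of 0.42 for C9-N3 at the transition state, with C9-N3 at 1.94 Å at the transition state. The guess of 1.85 Å for C9-N3 turned out 0.09 Å too short.

Next, Cl5. The reactant side has C9-Cl5 measuring 1.72 Å at the start of the path. The saddle point carries a bond order of 0.92 for C9-Cl5 in the transition state, with C9-Cl5 at 1.78 Å at the transition state. The guess of 1.98 Å for C9-Cl5 proved 0.20 Å too long. The potential imitates ωB97M-V in def2-TZVPD. One shift fitted to DFT on similar steps lowered the energy of the saddle point by three tenths of a kcal/mol.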